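Student: How do I get from these drawings to a barrier and a reaction energy for a carbon dioxide loss?

Here is the problem as it is set. The reaction is `C/[C:5](=N/N)[O:7][C:9](=O)[NH:3]N>>C/[C:5](=N/N)[NH:3]N.O=[C:9]=[O:7]`. What are the barrier above the reactant and the reaction energy? The convention for the answer comes next. The saddle point and the energies are the RGD1 data set's: electronic energies at B3LYP-D3/TZVP in the gas phase, each side as the set optimised it, each molecule on its own. The set assigned the saddle point to this reaction with a trained classifier and reports no path followed from it at a DFT level. Bond orders (Wiberg, IAO basis) and IAO charges are ours, at B3LYP-D3(BJ)/def2-SVP on the set's geometries.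

Read the drawings side by side. In the reactant, O7 links C5 to C9, and C9 carries N3. In the products, N3 sits on C5, and O7 stays with C9 in carbon dioxide. So N3-C5 forms, while C5-O7 breaks and N3-C9 breaks. The reacting atoms C5, O7, C9 and N3 form a ring of four atoms at the transition state.

How high should such a ring stand? The forecaster reasoned that a four-centre array overlaps poorly and gives up the conjugation of the carbamate, so the barrier should be high. It thought that the hydrazone nitrogen on C5 and the terminal amino group on N3 would take something off that cost. For the geometry, the forecaster expected C5-O7 to be strongly stretched, and it expected the new N3-C5 contact to be still long.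

Now the geometry of the ring. The optimised saddle point has N3-C5 at 2.10 Å at the transition state and C5-O7 at 2.04 Å. On the new bond, the forecast of 2.05 Å for N3-C5 came out 0.05 Å too short, which counts as a hit. The forecast of 1.95 Å for C5-O7 came out 0.09 Å too short, which counts as a hit. For how much each bond has changed: N3-C5 stands at 29% of its change in bond order, and C5-O7 stands at 69% of its change in bond order.

Next the height. The calculation gives a barrier above the reactant that comes to 50.4 kcal/mol. As to that energy, the blind forecast of 38.0 kcal/mol for the barrier came out 12.4 kcal/mol too low. The product side stands at a -5.3 kcal/mol reaction energy. The way back has a 55.8 kcal/mol reverse barrier above the separate products.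

Answer: a barrier of 50.4 kcal/mol above the reactant at B3LYP-D3/TZVP; a reaction energy of -5.3 kcal/mol at B3LYP-D3/TZVP.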